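In `C/C=C/[CH2:3][Cl:2]` a methylene carbon, C3, carries the chlorine atom Cl2 and stands directly next to a trans carbon-carbon double bond. A methyl group closes the chain at the other end of that double bond. The second molecule, `C1CC[S:6]C1`, is a saturated five-membered ring with one sulfur atom. Its sulfur, S6, has a methylene group on each side. The reaction as drawn is `C1CC[S:6]C1.C/C=C/[CH2:3][Cl:2]>>C/C=C/[CH2:3][S+:6]1CCCC1.[Cl-:2]`. As drawn, from left to right, this step is a bimolecular alkylation of a sulfide by an alkyl halide to a sulfonium salt. The S6-C3 bond forms and the C3-Cl2 bond breaks. Two neutral molecules enter, while a cation with its formal charge on S6 and a free chloride leave.

From the structures one would expect the sulfur to approach the primary carbon C3 from the side opposite Cl2. The forecaster reasoned that the adjacent double bond should overlap with the changing bonds and ease the substitution. The forecaster judged chloride a reasonable leaving group and the ring sulfur a moderately good nucleophile. The forecaster thought the five-membered ring would keep the sulfur lone pairs accessible. The forecaster argued that a polar solvent should stabilise the emerging charges. For the end of the step, the forecaster expected a cation and a free chloride to lie above the neutral reactants. The forecaster reasoned that a carbon-chlorine bond would be traded for a weaker carbon-sulfur bond.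

A height for the saddle point requires a convention. What follows is electronic energy at ωB97M-V/def2-TZVP on geometries from B3LYP-D3(BJ)/ma-def2-SVP (with p functions on hydrogen) in a conductor-like polarizable continuum model of acetonitrile wherever nothing else is named, with each barrier counted from the separated molecules; the geometries were optimised in that medium too. The calculation gives a barrier in electronic energy above the separated molecules at ωB97M-V/def2-TZVP//B3LYP-D3(BJ)/ma-def2-SVP (with p functions on hydrogen) in a conductor-like polarizable continuum model of acetonitrile that comes to 15.8 kcal/mol. On the height of this saddle point, the blind forecast of 22.0 kcal/mol for the barrier in electronic energy above the separated molecules at ωB97M-V/def2-TZVP//B3LYP-D3(BJ)/ma-def2-SVP (with p functions on hydrogen) in a conductor-like polarizable continuum model of acetonitrile was 6.2 kcal/mol too high.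

The separated molecules are one possible zero. The two partners also form a complex at the reactant end of the path. The same saddle point then carries a barrier in electronic energy above the complex of the two partners at ωB97M-V/def2-TZVP//B3LYP-D3(BJ)/ma-def2-SVP (with p functions on hydrogen) in a conductor-like polarizable continuum model of acetonitrile that comes to 19.2 kcal/mol. The distance between the two zeros can be read at the level of the geometries as well. Counted from the complex of the two partners the barrier in electronic energy at B3LYP-D3(BJ)/ma-def2-SVP (with p functions on hydrogen) in a conductor-like polarizable continuum model of acetonitrile is 4.6 kcal/mol higher than counted from the separated molecules. One caution: in a basis of this size each partner borrows the other's basis functions once the two are close, which lowers the complex and the transition state by a few kcal/mol against the separated molecules (basis-set superposition).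

A second choice concerns the method applied to structures that stay fixed. Keeping the structures of the saddle point and of the minima on both sides as B3LYP-D3(BJ)/ma-def2-SVP (with p functions on hydrogen) gave them, the barrier in electronic energy above the separated molecules in a conductor-like polarizable continuum model of acetonitrile is 4.2 kcal/mol at B3LYP-D3(BJ)/ma-def2-SVP (with p functions on hydrogen), 7.5 kcal/mol at B3LYP-D3(BJ)/def2-TZVP, 16.9 kcal/mol at M06-2X/def2-TZVP, 15.0 kcal/mol at ωB97X-D/def2-TZVP and 15.8 kcal/mol at ωB97M-V/def2-TZVP.

The medium is the last variable on hand, and three continuum settings can be compared. Going from the gas phase to a conductor-like polarizable continuum model of dichloromethane at B3LYP-D3(BJ)/ma-def2-SVP (with p functions on hydrogen), both on the geometries optimised in a conductor-like polarizable continuum model of acetonitrile, in electronic energy, lowers the barrier, counted from the separated molecules, by 10.3 kcal/mol. Going from the gas phase to a conductor-like polarizable continuum model of acetonitrile at B3LYP-D3(BJ)/ma-def2-SVP (with p functions on hydrogen), both on the geometries optimised in a conductor-like polarizable continuum model of acetonitrile, in electronic energy, lowers the barrier, counted from the separated molecules, by 11.7 kcal/mol. Going from the gas phase to a conductor-like polarizable continuum model of water at B3LYP-D3(BJ)/ma-def2-SVP (with p functions on hydrogen), both on the geometries optimised in a conductor-like polarizable continuum model of acetonitrile, in electronic energy, lowers the barrier, counted from the separated molecules, by 12.0 kcal/mol.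

There remains the question of where the step leads. The path ends with a reaction energy of -6.3 kcal/mol in electronic energy between the minima at the two ends of the path at ωB97M-V/def2-TZVP//B3LYP-D3(BJ)/ma-def2-SVP (with p functions on hydrogen) in a conductor-like polarizable continuum model of acetonitrile. The same path carries a reaction energy of -9.8 kcal/mol in electronic energy between the minima at the two ends of the path at B3LYP-D3(BJ)/ma-def2-SVP (with p functions on hydrogen) in a conductor-like polarizable continuum model of acetonitrile. The step also has a reaction energy of -2.6 kcal/mol in electronic energy between the separate, relaxed molecules of the two sides at ωB97M-V/def2-TZVP//B3LYP-D3(BJ)/ma-def2-SVP (with p functions on hydrogen) in a conductor-like polarizable continuum model of acetonitrile. The blind forecast of 4.0 kcal/mol for the reaction energy in electronic energy between the separate, relaxed molecules of the two sides at ωB97M-V/def2-TZVP//B3LYP-D3(BJ)/ma-def2-SVP (with p functions on hydrogen) in a conductor-like polarizable continuum model of acetonitrile was 6.6 kcal/mol too high.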